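`CCC(=O)c1cccc[c:4]1[O:5]/[C:7](C)=[N:6]/C`

The question is how high the barrier of this step is, and what that number depends on: the kind of energy quoted and the point from which it is counted. The benzene ring carries two neighbouring substituents. C4 bears O5, and the ring carbon next to C4 bears a propanoyl group. O5 is joined to C7, C7 carries a methyl group and a double bond to N6, and N6 carries a methyl group of its own. As drawn, the step runs `CCC(=O)c1cccc[c:4]1[O:5]/[C:7](C)=[N:6]/C>>CCC(=O)c1cccc[c:4]1[N:6](C)[C:7](C)=[O:5]`. As drawn, from left to right, this step is a Chapman rearrangement. Reading the two sides against each other, C4-N6 forms, C4-O5 breaks, O5-C7 rises to a double bond and C7-N6 drops to a single bond.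

How high is the saddle point between these two structures? Does that height change with the kind of energy quoted? From which minimum does the count begin?

Throughout, what follows is electronic energy at ωB97M-V/def2-TZVP on geometries from B3LYP-D3(BJ)/def2-SVP in the gas phase wherever nothing else is named, with each barrier counted from the reactant at its lowest located minimum. The calculation finds a barrier of 34.4 kcal/mol in electronic energy above the reactant at its lowest located minimum at ωB97M-V/def2-TZVP//B3LYP-D3(BJ)/def2-SVP in the gas phase. The first correction brings a barrier of 33.6 kcal/mol in electronic energy with zero-point energy above the reactant at its lowest located minimum at ωB97M-V/def2-TZVP//B3LYP-D3(BJ)/def2-SVP in the gas phase. Next comes a barrier of 33.2 kcal/mol in enthalpy above the reactant at its lowest located minimum at ωB97M-V/def2-TZVP//B3LYP-D3(BJ)/def2-SVP in the gas phase. Treating every vibration as a harmonic oscillator carries the count on to a barrier of 34.4 kcal/mol in free energy (harmonic, 1 atm) above the reactant at its lowest located minimum at ωB97M-V/def2-TZVP//B3LYP-D3(BJ)/def2-SVP in the gas phase. Moving the standard state gives a barrier of 34.4 kcal/mol in free energy (harmonic, 1 M) above the reactant at its lowest located minimum at ωB97M-V/def2-TZVP//B3LYP-D3(BJ)/def2-SVP in the gas phase.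

The treatment of low modes after Grimme places the entropy of each vibration between that of a harmonic oscillator and that of a free rotor, nearer the rotor the softer the vibration, while zero-point energy and enthalpy stay harmonic. With this treatment the step has a barrier of 34.1 kcal/mol in free energy (low modes after Grimme, 1 atm) above the reactant at its lowest located minimum at ωB97M-V/def2-TZVP//B3LYP-D3(BJ)/def2-SVP in the gas phase. Moving the standard state here as well gives a barrier of 34.1 kcal/mol in free energy (low modes after Grimme, 1 M) above the reactant at its lowest located minimum at ωB97M-V/def2-TZVP//B3LYP-D3(BJ)/def2-SVP in the gas phase.

That leaves the starting point. A single molecule reacts here, so there are no separated partners and no complex to count from. The minimum at the reactant end of the path is a starting point of its own. Here the calculation arrives at a barrier of 32.4 kcal/mol in electronic energy above the minimum at the reactant end of the path at ωB97M-V/def2-TZVP//B3LYP-D3(BJ)/def2-SVP in the gas phase.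

Where does the step lead? The step shows a reaction energy in electronic energy between the minima at the two ends of the path at B3LYP-D3(BJ)/def2-SVP in the gas phase that comes to -20.6 kcal/mol. The path has a reaction energy in electronic energy between the minima at the two ends of the path at ωB97M-V/def2-TZVP//B3LYP-D3(BJ)/def2-SVP in the gas phase that comes to -19.8 kcal/mol.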